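You asked what this complex does, and here it is: `[Pd+:5]<-1<-2(<-[P:4](CCC[P:6]1(C)C)(C)C)(<-[CH2:3]=[CH:2]2C(=O)OC)[c:1]1ccc(c(OCC(O)=O)c1)C(=O)NCc1ccc(cc1)C#N>>[Pd+:5]<-1<-2<-3([C@@H:2](C(OC)=O)[CH2:3][c:1]42[cH]1cc(C(NCc1ccc(C#N)cc1)=O)c(OCC(=O)O)c4)<-[P:6](C)(CCC[P:4]3(C)C)C`. Both geometries and energies rest on OrbMol v2, a neural network potential. Walk it from the cyano end. The cyano group sits on a benzene ring, para to a methylene; that methylene joins the amide nitrogen, and the amide carbonyl carbon sits on the aryl ring that reaches the metal. That ring also bears an oxyacetic acid chain next to the amide, and its C1 is the carbon bonded to Pd5. An arrow shows a ligand atom that lends electrons to the metal, and arrows from neighbouring carbons stand together for one side-on hold. At the start Pd5 bears bis(dimethylphosphino)propane. The last ligand on Pd5 is methyl acrylate, held through C2, which bears the ester, and C3, its terminal methylene. The drawing shows an insertion of an alkene into a bond between cationic palladium and an aryl carbon. In the drawing C1-C3 forms while Pd5-C3 breaks and Pd5-C1 loosens; C2-C3 drops from a double to a single bond, and Pd5-C2 becomes a full single bond. The drawing leaves some matters open. How are the ligands arranged on Pd5? On Pd5, C1 lies opposite P4 at the start and C2 opposite P6 at the end; rearranged forms were left out. How does the alkene lie before the step? At the start the alkene already lies near the plane of the other ligands, and the cost of turning it from an upright form is not counted. What becomes of the aryl ring afterwards? The ring that moved stays on Pd5 at the end, side-on through C1 and its neighbour. Now the shape at the three points. C1-C3 is 2.68 Å at the outset, 2.06 Å at the top and 1.52 Å at the finish, and C2-C3 stands at 1.42 Å at the top, against 1.36 Å at the outset and 1.52 Å at the finish. At the outset Pd5-C1 is 2.05 Å, at the top 2.14 Å; at the top Pd5-C3 stands at 2.31 Å; it is 2.36 Å at the outset and 2.81 Å at the finish. At the top Pd5-C2 is 2.14 Å, at the finish 2.10 Å, and the angle C1-Pd5-C2 is 102° at the outset and 92° at the top. Pd5-P4 runs from 2.38 Å at the outset to 2.29 Å at the top and to 2.23 Å at the finish, and Pd5-P6 moves from 2.30 Å through 2.31 Å at the top to 2.38 Å. OrbMol v2 imitates ωB97M-V/def2-TZVPD, and a small network trained at that level on like steps corrected its electronic energies. What charge goes into the calculation? The system is a singly charged cation, treated without a counterion. The measure is gas-phase electronic energy, from the starting form, where nothing else is named. The step crosses an activation barrier of 9.1 kcal/mol in electronic energy. A single starting conformer underlies the barrier. Beside it stands 8.7 kcal/mol as the free energy of activation at 298 K and one atmosphere (Grimme's treatment of low modes). Thermal terms were taken from the potential without the correction. The step ends 25.2 kcal/mol below its start in electronic energy, and the free energy of the step at 298 K comes to -24.2 kcal/mol. This is one step of the cycle, from a complex taken as already formed.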